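`c1ccc([N+:2](=[CH2:7])[O-:5])cc1.CO[C:8]#[CH:6]`

A phenyl group sits on N2 and a methoxy group on C8 in the reaction `c1ccc([N+:2](=[CH2:7])[O-:5])cc1.CO[C:8]#[CH:6]>>CO[C:8]1=[CH:6][CH2:7][N:2](c2ccccc2)[O:5]1`. As drawn, from left to right, this step is a 1,3-dipolar cycloaddition of a nitrone to an alkyne. The nitrone is a chain of three atoms: C7, N2 and O5. C7 is a methylene end, bearing two hydrogens and joined to N2 by a double bond. N2 is bonded to C7, to O5 and to one carbon of the phenyl ring, and it carries a formal positive charge. O5 is bonded to N2 alone and carries a formal negative charge. The alkyne has two reacting atoms, C6 and C8, joined by a triple bond. C6 is the terminal carbon and bears one hydrogen. C8 bears the oxygen of the methoxy group, and that oxygen bears a methyl group. The two ends of the nitrone chain are joined to the two carbons of the triple bond, and the drawn product fixes which end goes to which carbon. The C7-C6 bond forms between the methylene end and the hydrogen-bearing carbon. The O5-C8 bond forms between the negatively charged oxygen and the methoxy-bearing carbon. The C7-N2 bond drops to a single bond, and the C6-C8 bond drops to a double bond. The product is a neutral five-membered ring of C8, C6, C7, N2 and O5, with the methoxy group on C8, one hydrogen on C6, two hydrogens on C7 and the phenyl group on N2. Counted from the separated molecules; in this class two molecules meet at the saddle point; all at B3LYP-D3(BJ)/def2-SVP in the gas phase, the geometries and harmonic frequencies too. Vibrations keep half a quantum each even at absolute zero: the zero-point energy; its change on the way to the saddle point goes into the barrier. A correction of +1.0 kcal/mol leads from 2.8 kcal/mol in electronic energy to 3.8 kcal/mol with zero-point energy. 203 reactions counted for the class: a median correction of +1.1 kcal/mol, four in five between +0.8 kcal/mol and +1.4 kcal/mol. What to try on a further reaction of the class: add 1.1 kcal/mol, allow a margin of 0.3 kcal/mol; at least four cases in five stayed inside that. Here: 2.8 kcal/mol plus 1.1 kcal/mol makes 3.9 kcal/mol, against 3.8 kcal/mol computed: 0.1 kcal/mol apart, inside the margin.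

How often such an estimate holds was counted on some computed cases of the class; for further cases it may hold less often.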